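Let us put the two partners on the board and read them slowly. On the left we have `[CH2:8]=[S+:5][O-:9]`: a methylene end, C8, double-bonded to S5, and S5 joined to O9, with a formal plus charge on S5 and a formal minus charge on O9. S5 has only these two neighbours, and C8 carries two hydrogens. Beside it stands `COC(=O)[C:6]#[C:3]c1ccccc1`, with a triple bond between C6 and C3. The ester group sits on C6, the phenyl ring sits on C3, and neither of these two carbons carries a hydrogen. On the right we draw `COC(=O)[C:6]1=[C:3](c2ccccc2)[O:9][S:5][CH2:8]1`, a ring of five atoms with the ester group and the phenyl ring still in their places. As drawn, from left to right, this step is a 1,3-dipolar cycloaddition of a sulfine (a thiocarbonyl oxide) to an alkyne.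

Now we trace the ring with a finger. C8 is joined to C6, so the methylene end stands next to the carbon with the ester group. O9 is joined to C3, so the oxygen stands on the carbon with the phenyl ring. S5 stays between C8 and O9. Two bonds form, C8-C6 and O9-C3. C8-S5 drops to a single bond, and C6-C3 is triple on the left and double on the right. The ester group and the phenyl ring keep every bond they have as drawn.

That leaves us three things to ask as we walk along the path, and we fix what we count beforehand. Our convention is this: energies are given in electronic energy at B3LYP-D3(BJ)/def2-SVP in the gas phase, unless something else is named, and a barrier is counted from the complex of the two partners. The bond orders are of Wiberg's kind, in the IAO basis.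

Starting at the reactant end, we keep our eyes on C8 and C6, and on O9 and C3: at 24% of the stretch of the path in which the bonds change the electronic energy at B3LYP-D3(BJ)/def2-SVP in the gas phase is 16.5 kcal/mol above the complex of the two partners, with C8-C6 at 2.34 Å (bond order 0.21), O9-C3 at 2.48 Å (0.14). Where does the transition state lie on this stretch? The transition state lies at 33% of the stretch of the path in which the bonds change. Judged by how far the bond changes have come, the transition state is early. How high does it stand? The calculation has a barrier in electronic energy above the complex of the two partners at B3LYP-D3(BJ)/def2-SVP in the gas phase that comes to 17.4 kcal/mol, and right beside it we write a barrier in electronic energy above the complex of the two partners at ωB97M-V/def2-TZVP//B3LYP-D3(BJ)/def2-SVP in the gas phase that comes to 24.2 kcal/mol.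

Next we turn to the two new bonds, C8-C6 and O9-C3. Do they change together or one after the other? Along the path C8-C6 changes before O9-C3. C8-C6 reaches half of its change at 41% of the stretch of the path in which the bonds change, and O9-C3 reaches half of its change at 62% of that stretch. The path runs in one stage.

Then we read C8-C6 and O9-C3 once more: at 98% of the stretch of the path in which the bonds change the electronic energy at B3LYP-D3(BJ)/def2-SVP in the gas phase is 39.8 kcal/mol below the complex of the two partners, with C8-C6 at 1.54 Å (bond order 0.99), O9-C3 at 1.49 Å (0.99). The point at 98% of that stretch is not the path's end: its energy stands 21.1 kcal/mol above the minimum at the product end of the path. For the step as a whole, the calculation has a reaction energy of -60.9 kcal/mol in electronic energy between the minima at the two ends of the path at B3LYP-D3(BJ)/def2-SVP in the gas phase. The def2-SVP basis is too small for the bonds of oxidised sulfur. With the geometries unchanged, a better level, ωB97M-V/def2-TZVP, gives this step a reaction energy of -51.7 kcal/mol.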